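The bonds to be made and remade in `C/[CH:9]=[C:8](C)\[C:4](O)=[CH:5]/N>>C[C@H:9]1[C:8](C)=[C:4](O)[C@@H:5]1N` are C5-C9, C4-C5, C4-C8 and C8-C9. What changes in this step is this: a carbon-carbon bond forms, a carbon-carbon single bond becomes a double bond and two carbon-carbon double bonds become single bonds; the class of this step holds steps that start from one molecule, taken from a public data set and computed anew, that share one pattern of such changes with it. The class takes in which changing bonds share an atom and leaves out all else in a structure; in size the members go up to 10 non-hydrogen atoms. The reactant is an open-chain diene of four carbons in a row, C9, C8, C4 and C5, with double bonds at C8-C9 and C4-C5 and a single bond at C4-C8. C9 bears a methyl group and one hydrogen, C8 a methyl group, C4 a hydroxyl group, and C5 an amino group and one hydrogen. The two ends of the chain, C5 and C9, are the atoms that join, and C5-C9 forms. C4-C8 rises to a double bond; C4-C5 and C8-C9 each drop to a single bond. At the saddle point the reacting atoms C4, C5, C8 and C9 make up a ring of four atoms. The product is a cyclobutene, its new four-membered carbon ring closed by C5-C9, with C4, bearing the hydroxyl group, doubly bonded to C8, bearing its methyl group. C5 now bears the amino group and one hydrogen and C9 the methyl group and one hydrogen, and each of the two is a stereocentre as drawn. The geometries come from B3LYP-D3(BJ)/def2-SVP; the barriers, electronic energies in the gas phase, count from the minimum at the reactant end of the path. -2.2 kcal/mol: by so much this step's barrier moves from M06-2X/def2-TZVP, 55.3 kcal/mol, to ωB97M-V/def2-TZVP, 53.1 kcal/mol. Among the 388 steps of its class computed alike the median move is -1.5 kcal/mol; between -1.9 kcal/mol and -1.1 kcal/mol lie eight of ten: this step lies under the lower end of that span. For a next step computed alike expect the barrier at ωB97M-V/def2-TZVP within 0.4 kcal/mol of its barrier at M06-2X/def2-TZVP plus the class's median: in the class itself that held for eight of ten or more of the steps. If nothing is added, this step's barrier at M06-2X/def2-TZVP is 2.2 kcal/mol off the one at ωB97M-V/def2-TZVP; once the median is added the distance is 0.7 kcal/mol (the sum: 53.8 kcal/mol): outside the allowance. This step is itself among the 388 steps counted.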